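Start with what is on the page: `C[C:2](=[CH2:1])[C:8](F)=[CH2:5].c1cc(C[CH:3]=[O:6])ccn1>>C[C:2]1=[C:8](F)[CH2:5][O:6][C@@H:3](Cc2ccncc2)[CH2:1]1`. The diene `[CH2:1]=[C:2](C)[C:8](=[CH2:5])F` has two methylene ends, C1 and C5. C1 sits on C2, which carries a methyl group, and C5 sits on C8, which carries the fluorine. C2 and C8 are joined to each other. The aldehyde `[O:6]=[CH:3]Cc1ccncc1` has its carbon C3 double-bonded to the oxygen O6, and a methylene on C3 leads to a pyridine ring, attached at the position opposite the ring nitrogen.

The step drawn here, read from left to right, is a hetero-Diels-Alder reaction of a diene with a heterodienophile.

Reading the labels across the arrow, C1-C3 forms and C5-O6 forms. C2-C8 rises to a double bond, while C1-C2, C8-C5 and C3-O6 each drop to a single bond. The product `CC1=C(F)CO[C@@H](Cc2ccncc2)C1` is a ring of six atoms, and the methyl group and the fluorine sit on its one double bond. The transition state in question is the exo one.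

What should such a pair do on its own? The forecaster reasoned that the aldehyde was unactivated. It thought the methylene would insulate the carbonyl from the pyridine ring. The forecaster argued that the fluorine would weaken the orbital match between diene and carbonyl. A carbonyl in the gas phase with no Lewis acid should be a sluggish partner. The forecaster judged that two pi bonds would be traded for two sigma bonds. It reasoned that the strong carbon-oxygen pi bond would trim the energy released. The new ring should still end below the separated molecules.

How high is the climb, then? The level is ωB97M-V/def2-TZVP//B3LYP-D3(BJ)/def2-SVP in the gas phase, the energies are given in electronic energy and a barrier is counted from the separated molecules, unless something else is named. The calculation finds a 25.9 kcal/mol barrier at ωB97M-V/def2-TZVP//B3LYP-D3(BJ)/def2-SVP in the gas phase, in electronic energy, above the separated molecules. The blind forecast of 28.0 kcal/mol for the barrier in electronic energy above the separated molecules at ωB97M-V/def2-TZVP//B3LYP-D3(BJ)/def2-SVP in the gas phase proved 2.1 kcal/mol too high.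

That figure depends on where the count starts. A second starting point is the complex that the two partners form. From there the climb comes to a 28.8 kcal/mol barrier at ωB97M-V/def2-TZVP//B3LYP-D3(BJ)/def2-SVP in the gas phase, in electronic energy, above the complex of the two partners. Counted from the complex of the two partners the barrier in electronic energy at B3LYP-D3(BJ)/def2-SVP in the gas phase is 4.6 kcal/mol higher than counted from the separated molecules. One caution: in a basis of this size each partner borrows the other's basis functions once the two are close, which lowers the complex and the transition state by a few kcal/mol against the separated molecules (basis-set superposition).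

Now keep the structures and change the method. One set of structures, the saddle point and the minima on both sides as optimised at B3LYP-D3(BJ)/def2-SVP, gives a barrier in electronic energy above the separated molecules in the gas phase of 19.6 kcal/mol at B3LYP-D3(BJ)/def2-SVP, 24.9 kcal/mol at M06-2X/6-311+G(d,p), 26.6 kcal/mol at M06-2X/def2-TZVP, 22.7 kcal/mol at ωB97X-D/def2-SVP and 25.9 kcal/mol at ωB97M-V/def2-TZVP. Step by step, going from B3LYP-D3(BJ)/def2-SVP to ωB97X-D/def2-SVP//B3LYP-D3(BJ)/def2-SVP, in electronic energy in the gas phase, raises the barrier, counted from the separated molecules, by 3.1 kcal/mol. Next, going from B3LYP-D3(BJ)/def2-SVP to M06-2X/6-311+G(d,p)//B3LYP-D3(BJ)/def2-SVP, in electronic energy in the gas phase, raises the barrier, counted from the separated molecules, by 5.3 kcal/mol. Last, going from B3LYP-D3(BJ)/def2-SVP to M06-2X/def2-TZVP//B3LYP-D3(BJ)/def2-SVP, in electronic energy in the gas phase, raises the barrier, counted from the separated molecules, by 7.0 kcal/mol.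

Then comes where the step leads. The path ends at a -25.4 kcal/mol reaction energy at ωB97M-V/def2-TZVP//B3LYP-D3(BJ)/def2-SVP in the gas phase, in electronic energy, between the minima at the two ends of the path. The same two minima give a -24.0 kcal/mol reaction energy at B3LYP-D3(BJ)/def2-SVP in the gas phase, in electronic energy, between the minima at the two ends of the path. The step also shows a -28.3 kcal/mol reaction energy at ωB97M-V/def2-TZVP//B3LYP-D3(BJ)/def2-SVP in the gas phase, in electronic energy, between the separate, relaxed molecules of the two sides. As for the overall energy, the blind forecast of -18.0 kcal/mol for the reaction energy in electronic energy between the separate, relaxed molecules of the two sides at ωB97M-V/def2-TZVP//B3LYP-D3(BJ)/def2-SVP in the gas phase proved 10.3 kcal/mol too high.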